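The forecaster saw the two structures, the bonds that change, the level of theory and the medium, and it saw no number of the calculation. The reaction as drawn is `N#C[C:4]([CH:9]=[CH2:2])=[CH2:5].CO/[CH:8]=[CH:3]/C#N>>CO[C@@H:8]1[CH2:2][CH:9]=[C:4](C#N)[CH2:5][C@H:3]1C#N`. The step drawn here, read from left to right, is a Diels-Alder reaction. Partner A is `[CH2:2]=[CH:9][C:4](=[CH2:5])C#N`, which bears C2, C4, C5 and C9, and partner B is `CO/[CH:8]=[CH:3]/C#N`, which bears C3 and C8. Partner A carries a cyano group on C4. Partner B carries a methoxy group on C8 and a cyano group on C3. In the drawing, C2-C8 and C5-C3 form as two new bonds, and a ring of six carbon atoms closes through C8, C2, C9, C4, C5 and C3. C9-C4 rises to a double bond, while C2-C9, C4-C5 and C8-C3 each drop to a single bond.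

The forecaster reasoned that the methoxy group on C8 would make partner B an enol ether, with C3 as its nucleophilic carbon. It reasoned that the cyano group on C4 would leave partner A electron-poor, with C5 as its electrophilic end. The forecaster concluded that C5-C3 would pair the matching sites and would be clearly more advanced at the transition state than C2-C8. It expected a shorter C5-C3 distance and a longer C2-C8 distance. For the barrier, the forecaster reasoned that partner A would have to adopt its s-cis arrangement. It argued that both partners would lose translational and rotational freedom. The forecaster judged that neither partner would be strongly activated in the ordinary sense. It thought that the cyano group and the methoxy group would still give a moderate push-pull complementarity, and it expected this to bring the barrier somewhat below that of unactivated partners. It guessed a figure for the free-energy barrier, and it expected a transition state central in overall progress.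

The optimised saddle point has C2-C8 measuring 2.39 Å at the transition state, against C2-C8 measuring 1.53 Å at the product end of the path. The blind forecast of 2.40 Å for C2-C8 at the transition state is 0.01 Å longer than the calculated value and counts as a hit. The other new bond shows C5-C3 measuring 2.11 Å, against C5-C3 measuring 1.54 Å at the product end of the path. The blind forecast of 2.15 Å for C5-C3 at the transition state is 0.04 Å longer than the calculated value and counts as a hit.

How far have the bonds come at the saddle point? Charges are IAO charges and bond orders are Wiberg bond orders in the IAO basis, at B3LYP-D3(BJ)/def2-SVP. The two new bonds have a C2-C8 bond order of 0.30 at the transition state and a C5-C3 bond order of 0.43. The three bonds drawn double in the reactants show a C2-C9 bond order of 1.57, a C4-C5 bond order of 1.38 and a C8-C3 bond order of 1.35. The bond between the two drawn double bonds of partner A has a C9-C4 bond order of 1.30. Expressed as progress, C2-C8 has made 30% of its change in bond order, and C5-C3 has made 43% of its change in bond order. The two forming bonds have made 37% of their change in bond order on average, and the calculation assigns a synchronicity of 0.81 at the transition state. Along the path the bonds change in one stage. The blind forecast that the transition state would be central does not hold: the saddle point is early.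

The charges come next. Between the partners, partner A has taken up 0.06 e of charge at the transition state, while partner B has given up 0.06 e of charge at the transition state. Atom by atom, the path runs from -0.28 e on C2 at the reactant end of the path to -0.31 e on C2 at the transition state. The next atom goes from 0.12 e on C8 at the reactant end of the path to 0.10 e on C8 at the transition state. The third runs from -0.24 e on C5 at the reactant end of the path to -0.21 e on C5 at the transition state, and the fourth from -0.25 e on C3 at the reactant end of the path to -0.21 e on C3 at the transition state.

The energies remain. For these, energies are given in free energy (low modes after Grimme, 1 atm) at ωB97M-V/def2-TZVP//B3LYP-D3(BJ)/def2-SVP in the gas phase and a barrier is counted from the separated molecules, unless something else is named. This step's numbers are for its endo transition state. Between the two sides of the drawing stands a -23.5 kcal/mol reaction energy at ωB97M-V/def2-TZVP//B3LYP-D3(BJ)/def2-SVP in the gas phase, in free energy (low modes after Grimme, 1 atm), between the separate, relaxed molecules of the two sides. The climb to the saddle point can be split into the cost of reshaping each partner and the attraction between the reshaped partners. On that split, the 20.7 kcal/mol of electronic energy to distort partner A, the 13.6 kcal/mol of electronic energy to distort partner B and the electronic interaction energy of -16.3 kcal/mol between them add up to the barrier of 18.0 kcal/mol in electronic energy above the separated molecules at B3LYP-D3(BJ)/def2-SVP in the gas phase. The electronic distortion energy of partner A at B3LYP-D3(BJ)/def2-SVP in the gas phase, 20.7 kcal/mol, is larger than that of partner B, 13.6 kcal/mol. The step then comes out with a barrier of 39.2 kcal/mol at ωB97M-V/def2-TZVP//B3LYP-D3(BJ)/def2-SVP in the gas phase, in free energy (low modes after Grimme, 1 atm), above the separated molecules. The blind forecast of 27.0 kcal/mol for the barrier in free energy (low modes after Grimme, 1 atm) above the separated molecules at ωB97M-V/def2-TZVP//B3LYP-D3(BJ)/def2-SVP in the gas phase lies 12.2 kcal/mol under the calculated value.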